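The bonds to be made and broken stand in the labels of the reaction `C/[N:4]=[N+:9](\C)[N-:8]c1ccccc1F.Cl[C:5]#[CH:6]>>C[N:4]1[N:9](C)[N:8](c2ccccc2F)[CH:6]=[C:5]1Cl`. The step drawn here, read from left to right, is a 1,3-dipolar cycloaddition of an azimine to an alkyne. On the left stand two separate molecules. The azimine `C/[N:4]=[N+:9](\C)[N-:8]c1ccccc1F` is an open chain of three nitrogen atoms, N4, N9 and N8, with a formal plus charge on the middle atom N9 and a formal minus charge on the end atom N8. A double bond joins N4 to N9. The alkyne `[CH:6]#[C:5]Cl` is a two-carbon molecule in which a triple bond joins C5 to C6. On the right stands one molecule, `C[N:4]1[C:5](Cl)=[CH:6][N:8](c2ccccc2F)[N:9]1C`, with a five-membered ring of three nitrogens and two carbons. Round that ring the atoms run N4, N9, N8, C6, C5, and no atom carries a formal charge. Two bonds form. The new bond N4-C5 links the nitrogen end that carries a methyl group to the carbon that carries chlorine. The new bond N8-C6 links the nitrogen end that carries a phenyl ring, with fluorine at an ortho position, to the carbon that carries hydrogen. N4-N9 drops to a single bond, and C5-C6 drops to a double bond. No drawn bond between labelled atoms is lost. The middle nitrogen N9 carries the second methyl group. The class is one in which two molecules become one; for both reaction energies the reactant side's energy is taken off the product side's: a difference between the separate, relaxed molecules of the two sides; the level is B3LYP-D3(BJ)/def2-SVP in the gas phase, for geometries and harmonic frequencies too. This step's reaction energy: -63.5 kcal/mol in electronic energy, -59.7 kcal/mol with zero-point energy; the correction is +3.8 kcal/mol. Every vibration keeps some energy even at absolute zero, its zero-point energy; one molecule made from two has more vibrations than the two had together. For the 22,029 computed steps of whatever class in which two molecules become one, the largest with 28 non-hydrogen atoms, the corrections centre on a median of +4.5 kcal/mol, with four in five between +3.4 kcal/mol and +5.6 kcal/mol; where no class is known, add 4.5 kcal/mol to the electronic reaction energy and keep a margin of 1.1 kcal/mol. That count is mostly of cycloadditions, though, and a whole class of any kind can lie outside its margin. In this class by itself 413 steps are counted: a median correction of +4.1 kcal/mol, with four in five from +3.6 kcal/mol to +4.5 kcal/mol; this step's own correction lies inside that range. With the class known, add 4.1 kcal/mol to a further step's electronic reaction energy to get the one with zero-point energy, with a margin of 0.5 kcal/mol, as far as that range reaches from the median; a margin here is on the correction alone, not on the reaction energy's own accuracy. On this step, by the count of molecules alone, -63.5 kcal/mol plus 4.5 kcal/mol gives -59.0 kcal/mol, 0.7 kcal/mol from the computed -59.7 kcal/mol: inside the count's margin of 1.1 kcal/mol. The class's rule on this step: -63.5 kcal/mol plus 4.1 kcal/mol gives -59.4 kcal/mol, 0.3 kcal/mol from the computed -59.7 kcal/mol, inside the class's margin of 0.5 kcal/mol; the nearer estimate is the class's.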